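For `C[CH:9]=[C:4]=O.ClC=[C:2]=[O:1]>>C[C@H:9]1[C:4](=O)[O:1]/[C:2]1=C\Cl`, two bonds have to be made, C9-C2 and C4-O1.

As drawn, from left to right, this step is a [2+2] cycloaddition of two ketenes to a 4-alkylidene beta-lactone (the diketene type).

Nothing has to break outright. C9-C4 drops to a single bond, and C2-O1 drops to a single bond. Each molecule gives up one of its two cumulated double bonds to the new ring.

One molecule is methylketene, `C[CH:9]=[C:4]=O`. Its C9 carries a methyl group and a hydrogen and is double-bonded to C4, the central ketene carbon, which also has a double bond to an oxygen. That oxygen has no label, and it stays out of the bond changes. Here the carbon-carbon double bond is the one that reacts.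

The other molecule is chloroketene, `[O:1]=[C:2]=CCl`. Its central ketene carbon, C2, is double-bonded to O1 on one side and, on the other, to a carbon that carries a chlorine and a hydrogen. This carbon has no label either. Chlorine therefore stands one atom away from C2, and here the carbon-oxygen double bond is the one that reacts.

New in the product, `C[C@H:9]1[C:4](=O)[O:1]/[C:2]1=C\Cl`, is a four-membered ring of C9, C4, O1 and C2. C9 has become a stereocentre, drawn with one configuration, and it bears the methyl group and the hydrogen outside the ring. C4 is now a lactone carbonyl carbon, with its oxygen outside the ring. C2 bears the chlorine-carrying carbon as an exocyclic double bond, drawn with one defined geometry.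

Both barriers are electronic energies in the gas phase, counted from the separated molecules, on geometries from B3LYP-D3(BJ)/def2-SVP.

The barrier of this step: 10.9 kcal/mol at B3LYP-D3(BJ)/def2-SVP; 11.6 kcal/mol at B3LYP-D3(BJ)/def2-TZVP; the move, +0.7 kcal/mol.

The class's own record, 266 steps computed alike: a median move of +2.5 kcal/mol, eight of ten from +1.2 kcal/mol to +3.4 kcal/mol: this step lies under the lower end of that span.

For a next step of this class computed alike: add the class's median to the barrier at B3LYP-D3(BJ)/def2-SVP and allow for 1.3 kcal/mol: so near the sum came to the barrier at B3LYP-D3(BJ)/def2-TZVP in eight of ten or more of these steps.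

For this step the sum is 13.4 kcal/mol and the barrier at B3LYP-D3(BJ)/def2-TZVP 11.6 kcal/mol: 1.8 kcal/mol apart, outside the allowance.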